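Take the step `C[N-:9][N+:4]#[C:2]C(F)(F)F.COC(=O)C[C:3](C)=[CH2:6]>>COC(=O)C[C@@:3]1(C)[C:2](C(F)(F)F)=[N:4][N:9](C)[CH2:6]1` and start with what sits on the reacting atoms. C2 carries the trifluoromethyl group and is bound to N4, which leads on to N9, and N9 carries a methyl group. On the alkene, C3 carries a methyl group and a methylene that leads to the ester group, while C6 is a bare methylene end. Which bonds must change? C2-C3 and N9-C6 are the new bonds, C2-N4 drops from a triple to a double bond, and C3-C6 drops to a single bond. The drawn product holds a five-membered ring.

The step drawn here, read from left to right, is a 1,3-dipolar cycloaddition of a nitrile imine to an alkene.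

What would you expect from these structures alone? The forecaster reasoned that joining the more substituted alkene carbon C3 to C2 should push the barrier up somewhat. It thought the reactive dipole should still keep the barrier in check. The forecaster argued that trading two pi bonds for two sigma bonds should make the step strongly downhill. It reasoned that the new quaternary centre at C3 should take slightly from that gain.

Now you need a convention for the numbers: unless something else is named, an energy here is an electronic energy at ωB97M-V/def2-TZVP on geometries from B3LYP-D3(BJ)/def2-SVP in the gas phase and a barrier is counted from the separated molecules. The saddle point has a 6.3 kcal/mol barrier above the separated molecules, in electronic energy at ωB97M-V/def2-TZVP//B3LYP-D3(BJ)/def2-SVP in the gas phase. On the height of that saddle point, the blind forecast of 14.0 kcal/mol for the barrier in electronic energy above the separated molecules at ωB97M-V/def2-TZVP//B3LYP-D3(BJ)/def2-SVP in the gas phase turned out 7.7 kcal/mol too high.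

But which kind of energy do you mean? Add the zero-point term and you reach a 7.5 kcal/mol barrier above the separated molecules, in electronic energy with zero-point energy at ωB97M-V/def2-TZVP//B3LYP-D3(BJ)/def2-SVP in the gas phase. Next in line stands a 6.8 kcal/mol barrier above the separated molecules, in enthalpy at ωB97M-V/def2-TZVP//B3LYP-D3(BJ)/def2-SVP in the gas phase. The step to free energy brings a 24.1 kcal/mol barrier above the separated molecules, in free energy (harmonic, 1 atm) at ωB97M-V/def2-TZVP//B3LYP-D3(BJ)/def2-SVP in the gas phase. What about the low modes? Their treatment gives a 23.1 kcal/mol barrier above the separated molecules, in free energy (low modes after Grimme, 1 atm) at ωB97M-V/def2-TZVP//B3LYP-D3(BJ)/def2-SVP in the gas phase. The standard state of a free energy for dissolved molecules is the reference concentration at which each species is counted. On the molar scale you get a 21.2 kcal/mol barrier above the separated molecules, in free energy (low modes after Grimme, 1 M) at ωB97M-V/def2-TZVP//B3LYP-D3(BJ)/def2-SVP in the gas phase.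

Where do you start the count? Up to now every barrier stood on the separated molecules. The other start gives an 11.9 kcal/mol barrier above the complex of the two partners, in electronic energy at ωB97M-V/def2-TZVP//B3LYP-D3(BJ)/def2-SVP in the gas phase. The same start, with the low-mode free energy on the molar scale, gives a 13.9 kcal/mol barrier above the complex of the two partners, in free energy (low modes after Grimme, 1 M) at ωB97M-V/def2-TZVP//B3LYP-D3(BJ)/def2-SVP in the gas phase.

And where does the step lead? The two sides show a reaction energy of -74.3 kcal/mol between the separate, relaxed molecules of the two sides, in electronic energy at ωB97M-V/def2-TZVP//B3LYP-D3(BJ)/def2-SVP in the gas phase. The blind forecast of -55.0 kcal/mol for the reaction energy in electronic energy between the separate, relaxed molecules of the two sides at ωB97M-V/def2-TZVP//B3LYP-D3(BJ)/def2-SVP in the gas phase turned out 19.3 kcal/mol too high. The path itself has a reaction energy of -66.6 kcal/mol between the minima at the two ends of the path, in electronic energy at ωB97M-V/def2-TZVP//B3LYP-D3(BJ)/def2-SVP in the gas phase.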